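On the diazo compound `C=C[C:5](C(=O)OC)=[N+:7]=[N-:3]`, the carbon C5 carries a vinyl group and a methyl ester group. On the alkyne `CCOC[C:4]#[CH:6]`, C4 carries an ethoxymethyl group and C6 carries a hydrogen. The product is `C=C[C@:5]1(C(=O)OC)[N:7]=[N:3][CH:6]=[C:4]1COCC`. Two bonds form, C5-C4 and N3-C6. The product holds a five-membered ring of C5, N7, N3, C6 and C4. In that ring C4-C6 is a double bond and C5-N7 has dropped to a single bond.

The step drawn here, read from left to right, is a 1,3-dipolar cycloaddition of a diazo compound to an alkyne.

The forecaster reasoned that the ester group should lower the acceptor orbital of the diazo compound, and that the vinyl group should extend its conjugation. From the structures the forecaster mistakenly expected such a diazo compound to react best with an unactivated alkyne like this one, though diazo esters in fact react faster with electron-poor or strained alkynes. The forecaster reasoned that a triple bond going over into a ring double bond and two new sigma bonds should make the step strongly exothermic. The forecaster thought the quaternary centre at C5 and the lost stabilisation of the diazo carbon would temper this somewhat.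

What does the climb cost? The setting, unless another is named: electronic energy, ωB97M-V/def2-TZVP//B3LYP-D3(BJ)/def2-SVP, the gas phase, with a barrier measured from the separated molecules. The calculation gives a barrier that comes to 20.0 kcal/mol in electronic energy above the separated molecules at ωB97M-V/def2-TZVP//B3LYP-D3(BJ)/def2-SVP in the gas phase. As to the climb itself, the blind forecast of 16.0 kcal/mol for the barrier in electronic energy above the separated molecules at ωB97M-V/def2-TZVP//B3LYP-D3(BJ)/def2-SVP in the gas phase was 4.0 kcal/mol too low.

That is one number for one saddle point, and other kinds of energy give others. Next in line stands a barrier that comes to 21.2 kcal/mol in electronic energy with zero-point energy above the separated molecules at ωB97M-V/def2-TZVP//B3LYP-D3(BJ)/def2-SVP in the gas phase.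

The enthalpy of activation is the heat that must go in, at constant pressure, to bring the molecules to the saddle point. For this step the heat term comes out as a barrier that comes to 20.6 kcal/mol in enthalpy above the separated molecules at ωB97M-V/def2-TZVP//B3LYP-D3(BJ)/def2-SVP in the gas phase.

Free energy is the next kind, and the harmonic treatment yields a barrier that comes to 34.3 kcal/mol in free energy (harmonic, 1 atm) above the separated molecules at ωB97M-V/def2-TZVP//B3LYP-D3(BJ)/def2-SVP in the gas phase. Handling the low modes after Grimme yields a barrier that comes to 35.4 kcal/mol in free energy (low modes after Grimme, 1 atm) above the separated molecules at ωB97M-V/def2-TZVP//B3LYP-D3(BJ)/def2-SVP in the gas phase. The standard state is one more choice, and the low-mode treatment there carries a barrier that comes to 33.5 kcal/mol in free energy (low modes after Grimme, 1 M) above the separated molecules at ωB97M-V/def2-TZVP//B3LYP-D3(BJ)/def2-SVP in the gas phase. The harmonic treatment at that standard state carries a barrier that comes to 32.4 kcal/mol in free energy (harmonic, 1 M) above the separated molecules at ωB97M-V/def2-TZVP//B3LYP-D3(BJ)/def2-SVP in the gas phase.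

So far every count began at the separated molecules. The other zero is the complex of the two partners, and it carries a barrier that comes to 25.2 kcal/mol in electronic energy above the complex of the two partners at ωB97M-V/def2-TZVP//B3LYP-D3(BJ)/def2-SVP in the gas phase. From that same zero the low-mode treatment stands at a barrier that comes to 27.1 kcal/mol in free energy (low modes after Grimme, 1 atm) above the complex of the two partners at ωB97M-V/def2-TZVP//B3LYP-D3(BJ)/def2-SVP in the gas phase.

Where does the step lead? The path has a -37.7 kcal/mol reaction energy in electronic energy between the minima at the two ends of the path at ωB97M-V/def2-TZVP//B3LYP-D3(BJ)/def2-SVP in the gas phase. The step shows a -32.6 kcal/mol reaction energy in electronic energy between the minima at the two ends of the path at B3LYP-D3(BJ)/def2-SVP in the gas phase. The molecules show a -44.1 kcal/mol reaction energy in electronic energy between the separate, relaxed molecules of the two sides at ωB97M-V/def2-TZVP//B3LYP-D3(BJ)/def2-SVP in the gas phase. The blind forecast of -44.0 kcal/mol for the reaction energy in electronic energy between the separate, relaxed molecules of the two sides at ωB97M-V/def2-TZVP//B3LYP-D3(BJ)/def2-SVP in the gas phase was 0.1 kcal/mol too high, which counts as a hit.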